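How high is the barrier of the step `C[C@]1(CNc2cc(F)c(S(=O)(=O)Nc3nccs3)cc2Cl)CCC[N@+:7]1([CH2:2][CH:5]=[CH2:6])[O-:9]>>O=S(Nc1sccn1)(c1c(cc(c(c1)Cl)NC[C@]1(C)[N:7]([O:9][CH2:6][CH:5]=[CH2:2])CCC1)F)=O`, and how long are C6-O9 and C2-N7 at the transition state?

The forecaster saw the structures and the bonds that change, and it saw no computed number. The drawing shows a [2,3]-sigmatropic shift of an N-allyl amine oxide. In the reactant N7 is a ring nitrogen with a formal positive charge, and it carries O9, with a formal negative charge, and the allyl group made of C2, C5 and C6. In the product N7 is neutral and bonded to O9, and O9 bears the allyl group through C6. C6-O9 forms and C2-N7 breaks, while C5-C2 turns into a double bond and C6-C5 becomes single.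

The forecaster reasoned that the step should release energy because charge separation is lost, and it thought this should matter especially in the gas phase. The forecaster expected some help from relief at the quaternary N7 as C2-N7 lengthened. The forecaster also reasoned that the aniline hydrogen on the side arm would reach back to O9 in a weak contact in the reactant. That contact should hold the reactant lower and should make O9 a poorer nucleophile. The forecaster assumed that it would weaken only partly at the saddle point, so that the barrier should go up. The forecaster judged that these effects should balance into one value for the barrier. The forecaster expected C2-N7 to stretch readily at the transition state since a weak charged bond to nitrogen should loosen easily. The forecaster pictured an early transition state with bond breaking somewhat ahead of bond making, and it expected C6-O9 to be long there.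

OrbMol v2 (a neural network potential) produced both energies and geometries. Barriers count from the minimum on the reactant side, in gas-phase electronic energy. The step as a whole comes out at a reaction energy of -17.9 kcal/mol between the two end minima. The climb to the saddle point is a barrier of 22.6 kcal/mol. The blind forecast of 19.0 kcal/mol for the barrier lies 3.6 kcal/mol under the calculated value. The path started from a single initial conformer.

How far have the bonds changed at the saddle point? Bond orders are Wiberg's, taken from GFN2-xTB. The calculation gives a bond order of 0.44 for C6-O9 at the transition state beside a bond order of 0.38 for C2-N7. Within the allyl group the same structure has a bond order of 1.46 for C5-C2 and a bond order of 1.43 for C6-C5.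

For the bond that breaks, the reactant has C2-N7 measuring 1.49 Å at the reactant end. The saddle point shows C2-N7 of length 1.96 Å in the transition structure, and the guess of 1.98 Å for C2-N7 is 0.02 Å longer than the calculated value. Turning to the bond that forms, the product has C6-O9 of length 1.42 Å at the path's end. The computed saddle point shows C6-O9 at 1.94 Å at the transition state. The forecast of 2.15 Å for C6-O9 is 0.21 Å longer than the calculated value. The potential was trained to match ωB97M-V/def2-TZVPD. The energy of the saddle point was lowered by three tenths of a kcal/mol, to match DFT on related steps.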